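`C[N:5]([C:1](O)=[O:7])[CH2:9]N.[OH2:4]`

Student: How high is the barrier for this water addition, and how far does the number depend on the level at which it is evaluated?

Tutor: Begin with the ring of reacting atoms at the saddle point. It has six members: C1, O7, H4, O4, N5 and C9. The starting molecules are `C[N:5]([C:1](O)=[O:7])[CH2:9]N` and water, `[OH2:4]`, and the product is `C[N:5]([OH:4])[C:1](O)([OH:7])[CH2:9]N`. Go round the ring bond by bond. C9-N5 breaks, and the methylene carbon C9 finds a new partner in the carbonyl carbon: C1-C9 forms. Nitrogen N5 takes up the oxygen of water: N5-O4 forms. Water gives up one hydrogen: O4-H4 breaks and O7-H4 forms. C1-O7 drops to a single bond, so C1 ends up carrying two hydroxyl groups, the aminomethyl group and the nitrogen. Three bonds form and two break in this one step.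

The saddle point and the minima on both sides were optimised at B3LYP-D3(BJ)/def2-SVP; every other level is a single point on those geometries. What does the barrier come to, what does the dispersion term contribute, and what does a change of level do to the number? For the energies that come next, the level is B3LYP-D3(BJ)/def2-SVP in the gas phase and the energies are given in electronic energy, unless something else is named; a barrier is counted from the separated molecules.

Take the dispersion term: at B3LYP-D3(BJ)/def2-SVP, in electronic energy, the D3(BJ) dispersion term lowers the barrier, counted from the separated molecules, by 3.1 kcal/mol. Then the change of level: going from B3LYP-D3(BJ)/def2-SVP to ωB97M-V/def2-TZVP//B3LYP-D3(BJ)/def2-SVP, in electronic energy in the gas phase, raises the barrier, counted from the separated molecules, by 12.0 kcal/mol.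

Now the barriers themselves: on the geometries optimised at B3LYP-D3(BJ)/def2-SVP, the saddle point's and those of the minima on both sides, the barrier in electronic energy above the separated molecules in the gas phase comes to 85.8 kcal/mol at B3LYP-D3(BJ)/def2-SVP, 88.8 kcal/mol at B3LYP/def2-SVP and 97.8 kcal/mol at ωB97M-V/def2-TZVP.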